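Two bonds have to be made in `c1ccc(O[C:10]([CH:6]=[C:1]=[O:7])=[O:2])cc1.FC(F)(F)[CH:4]=[O:8]>>FC(F)(F)[C@@H:4]1[O:2][C:10](Oc2ccccc2)=[CH:6][C:1](=[O:7])[O:8]1`: O2-C4 forms and C1-O8 forms. Nothing is drawn as cut outright, and the remaining changes are changes of bond order.

The step drawn here, read from left to right, is a [4+2] cycloaddition of an alpha-oxoketene with a carbonyl compound to a 1,3-dioxin-4-one.

What does each molecule bring to the step? The molecule on the left is the alpha-oxoketene. Its reacting chain runs through O2, C10, C6 and C1: O2 is a carbonyl oxygen on C10, C10 is singly bonded to C6, C6 is doubly bonded to C1, and C1 is doubly bonded in turn to O7. The second molecule is trifluoroacetaldehyde, an aldehyde whose carbonyl group consists of C4 doubly bonded to O8.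

Which groups sit on these atoms? C10 carries a phenoxy group, joined through its oxygen, and a phenyl ring stands at the far end of that group. C6 bears one hydrogen. C1 bears nothing beyond C6 and O7. C4 carries a trifluoromethyl group and one hydrogen. O2 and O8 have no other substituent in the two starting molecules.

What happens to the bonds between the new links? O2-C4 closes one end of the chain onto the aldehyde, and C1-O8 closes the other end. O2-C10 drops to a single bond. C4-O8 drops to a single bond. C6-C1 drops to a single bond. C10-C6 rises to a double bond.

What stands at the end? The product is drawn with a six-membered ring. Going round that ring, one meets C4, O2, C10, C6, C1 and O8. C4 now sits between O2 and O8, keeps its hydrogen and its trifluoromethyl group, and is drawn with a defined configuration. C10 keeps the phenoxy group and is joined to O2 and to C6. C6 keeps its hydrogen. C1 is a carbonyl carbon holding O7, with C6 and O8 as its two other neighbours.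

Counted from the complex of the two partners, the energies are electronic, at B3LYP-D3(BJ)/def2-SVP in the gas phase; how far a bond has come is measured by the share made of its change in Wiberg bond order from end to end of the path.

The step has a barrier of 7.8 kcal/mol and a reaction energy of -14.5 kcal/mol.

At the saddle point O2-C4 measures 1.96 Å (bond order 0.30) and C1-O8 measures 2.00 Å (bond order 0.26).

29%: so far, on the mean, the two forming bonds have come at the saddle point; over 91 steps of the class, computed alike, the median is 24%, and the middle eight tenths run from 21% to 31%: this step lies inside that span.

Up to a reaction energy of -23.1 kcal/mol, their median, these steps make up the more downhill half, with saddle points at a median of 23%; the other half at 27%: in this class the bonds have come less far at the saddle points of the more downhill steps; this step is of the less downhill half.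

Its class beside two others computed alike, in the order of their median reaction energies; each gives that median and the median of how far the bonds have come at the saddle points: 133 steps of the kind a reduction of a carbonyl group by a borane (hydride from boron to carbon): -41.1 kcal/mol, 31%; this step's own class, 91 steps: -23.1 kcal/mol, 24%; 294 steps of the kind a loss of carbon monoxide from a furan-2,3-dione to an alpha-oxoketene: +19.0 kcal/mol, 68%.

In this step's class the bonds have come within 7 points of the class's median in eight of ten or more of the steps: so much to allow for on a next step of the class; less far the more downhill that next step is.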